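Look at the bonds that have to be made and broken in this step: `O=[c:3]1[o:1][n:5][c:8](-[c:6]2ccc(-c3ccco3)nc2)[o:2]1>>O=[C:3]=[O:1].c1coc(-c2cc[c:6]([N:5]=[C:8]=[O:2])cn2)c1`. The step drawn here, read from left to right, is a loss of carbon dioxide from a dioxazolone to an isocyanate (the Lossen type). What do you count? One bond forms, C6-N5. Three bonds break: C6-C8, N5-O1 and C3-O2. Then two bonds gain double-bond character, C8-O2 and O1-C3.

Now where do those labels sit? On the left you have one molecule, and its five-membered ring runs C3, O1, N5, C8, O2 and back to C3. C3 is the carbonyl carbon of that ring: it carries an exocyclic oxygen with no label, and its ring neighbours are the two oxygens O1 and O2. O1 is the ring oxygen bonded to N5, and that nitrogen has no hydrogen and no substituent, just its ring neighbours O1 and C8. What does C8 carry? Its ring neighbours N5 and O2, and outside the ring C6, which is a carbon of a pyridine. On that pyridine, one ring carbon with its hydrogen stands between C6 and the nitrogen, and the carbon para to C6 bears a furan, joined through the furan carbon next to its oxygen. None of the pyridine or furan atoms other than C6 carries a label: no bond of theirs changes.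

And on the right? Two molecules. C3 now bears two doubly bonded oxygens, O1 and the unlabelled one, and that is carbon dioxide. C6 now bears N5, and N5, C8 and O2 make up the isocyanate group on the pyridine, with the furan still in its place.

Both barriers count from the reactant at its lowest located minimum, at B3LYP-D3(BJ)/def2-SVP, with geometries and harmonic frequencies of that level, as an ideal gas at 298.15 K and 1 atm; in this class one molecule passes through the saddle point. The Gibbs free energy of activation is the electronic barrier plus the changes in zero-point energy and thermal enthalpy, plus the entropy term, which is minus the temperature times the change in entropy. In electronic energy 41.6 kcal/mol, in free energy 37.2 kcal/mol: this reaction's correction comes to -4.4 kcal/mol. One molecule keeps its translation and nearly all its rotation: the entropy term alone comes to -1.9 kcal/mol. In the 233 reactions counted for this class the median correction is -4.2 kcal/mol, four in five from -4.8 kcal/mol to -3.7 kcal/mol; here it lies inside that range. For a further reaction of the class: its electronic barrier less 4.2 kcal/mol, margin 0.6 kcal/mol: enough in at least four of five counted reactions. Here: 41.6 kcal/mol less 4.2 kcal/mol leaves 37.4 kcal/mol, against 37.2 kcal/mol computed: 0.2 kcal/mol apart, inside the margin.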